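Which groups sit at the reacting atoms of this step, `CC(C)C/[N:8]=[C:2](\C)[N-:7][N+:4]#[C:6]C>>CC(C)C[n:8]1[c:6](C)[n:4][n:7][c:2]1C`?

As drawn, from left to right, this step is a ring closure of an N-imidoyl nitrile imine to a 4H-1,2,4-triazole.

C6 carries a methyl group and a triple bond to N4. N8 carries an isobutyl group and a double bond to C2, and C2 carries another methyl group and a single bond to N7. The atoms run as an open chain from C6 through N4, N7 and C2 to N8. N4 bears the formal plus charge and N7 the formal minus charge, and the molecule as a whole has no net charge.

Which bonds change? The two ends of the chain join: C6-N8 forms. C6-N4, triple as drawn, drops to a double bond. N7-C2 rises to a double bond. C2-N8 drops to a single bond.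

What does the product look like? It has a five-membered ring of three nitrogens and two carbons and carries no formal charges. N8 is bonded to three carbons: C2, C6 and the methylene end of the isobutyl group.

All barriers rest on electronic energies from B3LYP-D3(BJ)/def2-SVP; no structure was relaxed in a solvent model: each such model acts on the gas-phase geometries as they are; barriers are heights above the reactant at its lowest located minimum. This step's barrier stands at 4.8 kcal/mol in the gas phase and at 5.4 kcal/mol in a conductor-like polarizable continuum model of acetonitrile: a change of +0.6 kcal/mol. Taking the 44 counted steps of the class together, the shifts centre on a median of +0.9 kcal/mol, with eight of ten inside +0.3 kcal/mol to +1.4 kcal/mol; this step is one of the counted; it lies within that span. As for a further step of this class, to get the barrier in the conductor-like model of acetonitrile, add 0.9 kcal/mol to the one in the gas phase; the margin that goes with the estimate is 0.6 kcal/mol (so far does the span reach from its median); the margin takes up the spread of the shift: how near a continuum model comes to a real solvent is another matter; the margin of this class is larger than half of its median shift (0.6 kcal/mol against 0.9 kcal/mol): in eight of ten counted steps the barrier shifts the same way, by +0.3 kcal/mol at one end and +1.4 kcal/mol at the other. Carried out on this step, the rule gives 4.8 kcal/mol plus 0.9 kcal/mol, that is 5.7 kcal/mol, while the conductor-like model of acetonitrile gives 5.4 kcal/mol; the gap, 0.3 kcal/mol, lies inside the margin; without the 0.9 kcal/mol of the rule the gap is 0.6 kcal/mol.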